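What can be read off the drawings alone? The first partner, `N[N:2]=[CH2:5]`, has a terminal methylene carbon C5 doubly bonded to N2, and N2 carries an amino group. The second partner, `C=[CH:9][C:7](=O)CO`, has a carbonyl carbon C7 that bears a hydroxymethyl group on one side and the vinyl carbon C9 on the other. In the product, `C=[CH:9][N:2](N)[CH2:5][C:7](=O)CO`, C5 stands between N2 and C7, and the vinyl group sits on N2. The bond C5-C7 forms, the bond N2-C9 forms, and the bond C7-C9 breaks. The bond C5-N2 drops to a single bond. The four reacting atoms C5, C7, C9 and N2 make up a ring of four atoms at the transition state.

What would one expect from these drawings alone? The forecaster reasoned that a symmetric exchange around four centres should be unfavourable and that the path would arrange itself in a polar way. It reasoned that the amino group would push electron density through N2 onto C5, and it thought that the carbonyl carbon C7 would take up this attack. The forecaster pictured the vinyl group then shifting in a bridged manner from C7 to N2, with the loss of C7-C9 and the making of N2-C9 expected to go together. The forecaster concluded that the path would run in two stages over a single saddle point. It expected this saddle point to lie in the migration part and to be late. The barrier was expected to be high, since the forecaster thought that the migration would keep its four-centre character and that no solvent would steady the separated charges.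

Before any number is trusted, one has to know what it means. On the energies: energies are given in electronic energy at B3LYP-D3(BJ)/def2-SVP in the gas phase, unless something else is named, and a barrier is counted from the complex of the two partners. On the other quantities: the charges are IAO charges and the bond orders are of Wiberg's kind, in the IAO basis.

Where do the three bonds stand near the beginning of the stretch? Looking at the contact between the methylene carbon and the carbonyl carbon, 24% into the stretch of the path in which the bonds change, the electronic energy at B3LYP-D3(BJ)/def2-SVP in the gas phase stands at 41.4 kcal/mol above the complex of the two partners; C5-C7 is 1.87 Å long (bond order 0.40), N2-C9 is 2.42 Å long (0.03), C7-C9 is 1.54 Å long (0.93). Which bond has the lead, then? The computed sequence is clear on one pair: along the path C5-C7 changes before N2-C9. The other pair is the breaking bond and the new bond to nitrogen: the blind forecast that the two bonds would change together along the path is one that the numbers lean against: the bond orders late in the stretch put the loss of C7-C9 ahead of the making of N2-C9, though not by enough on every measure for a firm call.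

How many stages does the path have? The forecast that the path would run in two stages does not hold: along the path the bonds change in one stage. And where on this stretch is the top? On the position of the saddle point, the forecast that the transition state would be late does not hold: judged by how far the bond changes have come, the transition state is central.

How high is that top? The path's own level yields a barrier in electronic energy above the complex of the two partners at B3LYP-D3(BJ)/def2-SVP in the gas phase that comes to 67.7 kcal/mol. A second level on the same geometry returns a barrier in electronic energy above the complex of the two partners at ωB97M-V/def2-TZVP//B3LYP-D3(BJ)/def2-SVP in the gas phase that comes to 72.6 kcal/mol. As to the height, the blind forecast of 42.0 kcal/mol for the barrier in electronic energy above the complex of the two partners at B3LYP-D3(BJ)/def2-SVP in the gas phase lies 25.7 kcal/mol under the calculated value.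

What remains to be looked at beyond the top is the vinyl carbon between its old and its new neighbour: 76% into the stretch of the path in which the bonds change, the electronic energy at B3LYP-D3(BJ)/def2-SVP in the gas phase stands at 51.6 kcal/mol above the complex of the two partners; C5-C7 is 1.52 Å long (bond order 0.95), N2-C9 is 1.92 Å long (0.72), C7-C9 is 2.24 Å long (0.13).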